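`CC(=O)OC[C:3]1=[CH:1][C@H:7]([SiH3:8])[CH:4]=[CH:2]1`

Which bonds have to be made and broken? Si8-C4 forms and Si8-C7 breaks, and you can find both in this reaction as drawn: `CC(=O)OC[C:3]1=[CH:1][C@H:7]([SiH3:8])[CH:4]=[CH:2]1>>CC(=O)OC[C:3]1=[CH:2][C@@H:4]([SiH3:8])[CH:7]=[CH:1]1`. As drawn, from left to right, this step is a [1,5]-sigmatropic shift of a silyl group around a cyclopentadiene ring.

Let us take the reactant by itself, `CC(=O)OC[C:3]1=[CH:1][C@H:7]([SiH3:8])[CH:4]=[CH:2]1`. What is in it? You see a five-membered carbon ring, and you can walk round it in the order C3, C1, C7, C4, C2 and back to C3. Two double bonds stand in that ring, C3-C1 and C4-C2, and the single bond C2-C3 joins them. C7 is the one ring carbon with no double bond. It carries one hydrogen and the silyl group, whose silicon is Si8 and which has three hydrogens of its own. C1, C2 and C4 each carry one hydrogen.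

What else does the molecule bear? C3 has the one other substituent, an acetoxymethyl group: a methylene attached to the ring, with the oxygen of an acetate ester on that methylene. Now count along the ring from this group. C1 stands between C3 and C7, and C2 stands between C3 and C4. The two carbons that exchange the silicon are neighbours in the ring, and each of them is one ring atom away from the substituted carbon.

So what happens at silicon? Si8-C7 breaks and Si8-C4 forms, and the silyl group moves from one ring neighbour to the other. What must the double bonds do? C7-C1 rises to a double bond and C2-C3 rises to a double bond. C4-C2 drops to a single bond and C3-C1 drops to a single bond.

Now read the product, `CC(=O)OC[C:3]1=[CH:2][C@@H:4]([SiH3:8])[CH:7]=[CH:1]1`. C4 is the carbon with no double bond, and it carries one hydrogen and the silyl group. C7 has kept its hydrogen and is now a doubly bonded ring carbon. The acetoxymethyl group stays on C3, and C3 still has a double bond, now to C2. Which atoms are lost or gained? None: the two plain structures have the same connectivity and differ in the stereo mark at the silicon-bearing carbon, which makes them mirror images as drawn.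

Energies are electronic, at B3LYP-D3(BJ)/def2-SVP in the gas phase, counted from the minimum at the reactant end of the path; how far a bond has come means the share made of its change in Wiberg bond order between the path's two ends. This step's barrier is 13.7 kcal/mol and its reaction energy -0.1 kcal/mol. At the saddle point Si8-C4 measures 2.15 Å (bond order 0.43) and Si8-C7 measures 2.15 Å (bond order 0.43). On the mean the two forming and breaking bonds have come 50% of their way at the saddle point; the 152 steps of its class computed alike show a median of 51%, eight of ten between 49% and 54%: this step lies at the lower edge of that span, within a point of its end. Of these steps the half with a reaction energy of +1.4 kcal/mol or under has its saddle points at a median of 50%, the other half at 52%: in this class the bonds have come less far at the saddle points of the steps with the lower reaction energies; this step is of the half with the lower reaction energies. Three classes computed alike, in the order of their median reaction energies, each with that median and with the median of how far the bonds have come at its saddle points: a Diels-Alder reaction, 3,848 steps: -34.9 kcal/mol, 35%; a transfer of two hydrogens from an amine borane to a carbonyl group, 97 steps: -15.3 kcal/mol, 38%; this step's class, 152 steps: +1.4 kcal/mol, 51%. A next step of this step's class has 3 points to allow for around the class's median: eight of ten or more of its steps keep within that; less far the lower that next step's reaction energy.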